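`N#C/[CH:1]=[CH:8]\[CH:9]=[CH2:7].C[C:3]#[C:6]C#N>>C[C:3]1=[C:6](C#N)[CH2:7][CH:9]=[CH:8][C@@H:1]1C#N`

`CO/[CH:1]=[CH:8]\[CH:9]=[CH2:7].C[C:3]#[C:6]C#N>>CO[C@H:1]1[CH:8]=[CH:9][CH2:7][C:6](C#N)=[C:3]1C`

As drawn, from left to right, either reaction is a Diels-Alder reaction with an alkyne as the dienophile.

Both members share one alkyne, whose triple bond C6-C3 carries a cyano group on C6 and a methyl group on C3. Both also share the same four-carbon diene chain, running C1, C8, C9, C7, with double bonds C8-C1 and C7-C9 joined by the single bond C9-C8; C7 is a methylene end. In each reaction two bonds form, C7-C6 and C1-C3, and no connection between atoms is lost. C8-C1 and C7-C9 each drop to a single bond, C9-C8 rises to a double bond, and C6-C3 changes from a triple to a double bond. The one group that differs stands on C1: a cyano group in the cyano member, and a methoxy group, attached through its oxygen, in the methoxy member. C1 is a reacting atom, one end of the new bond C1-C3, so the changed group sits directly on an atom that acquires a bond. Each product is a six-membered carbon ring of C1, C3, C6, C7, C9 and C8, with ring double bonds C6-C3 and C9-C8 and a methylene at C7.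

Every barrier below is an electronic energy at B3LYP-D3(BJ)/def2-SVP; which barrier is the lower is said only for gaps over 1.0 kcal/mol; each structure is the one optimised in the gas phase, with the solvent model added by a single-point calculation; either member's barrier starts from the separated molecules. In the gas phase the barrier is 21.9 kcal/mol for the cyano member and 20.1 kcal/mol for the methoxy member: the methoxy member has the lower barrier, by 1.8 kcal/mol. In a conductor-like polarizable continuum model of acetonitrile, the cyano member has a barrier of 22.4 kcal/mol and the methoxy member one of 20.1 kcal/mol: the two lie 2.3 kcal/mol apart, and the methoxy member has the lower barrier. Between the gas phase and the conductor-like model of acetonitrile the two barriers move by +0.5 kcal/mol (the cyano member) and 0.0 kcal/mol (the methoxy member); with its sign, as the methoxy member's barrier less the cyano member's, the gap reads -1.8 kcal/mol and then -2.3 kcal/mol: a move of 0.5 kcal/mol. Over 195 counted pairs, made of 214 reactions of this class, the same change of medium moves a barrier by 0.7 kcal/mol in the median and a pair's gap by 0.5 kcal/mol, sizes without sign; eight of ten gaps move by 0.9 kcal/mol or less; 122 of the pairs have a gap that is called in the gas phase: in the conductor-like model of acetonitrile the order is kept in 108 of these, turned round in none and too close to call in 14; the class's count takes in this pair too. Where a further pair of the class comes in, take the gap in the gas phase as the estimate of the gap in the conductor-like model of acetonitrile, usually to within 0.9 kcal/mol; against a gap's 0.5 kcal/mol, a barrier's own median move is 0.7 kcal/mol: more, but not twice as much; how true the continuum model is lies outside these numbers. This pair's gap moves by 0.5 kcal/mol, within the allowance of 0.9 kcal/mol; the methoxy member has the lower barrier in the gas phase and in the conductor-like model of acetonitrile alike: the order holds.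

How often such an estimate holds was counted on some computed cases of the class; for further cases it may hold less often.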